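`CCC[CH2:1][C:3](=O)[CH:6]=[N+:4]=[N-:9]`

Which of the bonds C1-C6, C1-C3 and C6-N4 has to be made and which has to be broken in `CCC[CH2:1][C:3](=O)[CH:6]=[N+:4]=[N-:9]>>CCC[CH2:1][CH:6]=[C:3]=O.[N:4]#[N:9]`? As drawn, from left to right, this step is a Wolff rearrangement.

C1-C6 forms, while C1-C3 and C6-N4 break. The reactant, `CCC[CH2:1][C:3](=O)[CH:6]=[N+:4]=[N-:9]`, is one open-chain molecule, a diazo ketone. Its chain runs from a propyl group to C1, a methylene carbon, and on to C3, the carbonyl carbon. C3 bears the oxygen atom and has two carbon neighbours, C1 and C6, which stand one atom apart in the chain. C6 bears one hydrogen and the diazo group. In that group N4 is the inner nitrogen, with the formal positive charge, and N9 is the terminal nitrogen, with the formal negative charge. C6-N4 and N4-N9 are both drawn as double bonds, and C3-C6 is drawn as a single bond. The propyl group stays on C1, the hydrogen stays on C6 and the oxygen stays on C3.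

One molecule gives two products: `CCC[CH2:1][CH:6]=[C:3]=O`, a ketene, and `[N:4]#[N:9]`, dinitrogen. In the ketene, the new bond C1-C6 joins the butyl chain directly to C6, and C3-C6 rises to a double bond. C3 now bears only C6 and the oxygen, with a double bond to each, and C6 bears C1, C3 and its hydrogen. In dinitrogen, N4 and N9 are bonded to each other alone, by a triple bond, and neither carries a formal charge.

Both barriers count from the reactant at its lowest located minimum, at B3LYP-D3(BJ)/def2-SVP in the gas phase, with geometries and harmonic frequencies of that level; in this class one molecule passes through the saddle point. Zero-point energy is what a molecule's vibrations keep at absolute zero; a barrier takes in its change from starting point to saddle point. In electronic energy 43.9 kcal/mol, with zero-point energy 40.4 kcal/mol: this reaction's correction comes to -3.5 kcal/mol. 104 reactions of the class are counted: their median correction is -3.6 kcal/mol, and four of five run from -3.9 kcal/mol to -3.3 kcal/mol. Taking 3.6 kcal/mol off the electronic barrier of each of these reactions gave the one with zero-point energy to within 0.3 kcal/mol in at least four cases in five: the margin to keep. For this reaction the median correction gives 40.3 kcal/mol, the computed barrier 40.4 kcal/mol: a gap of 0.1 kcal/mol, inside the margin. B3LYP-D3(BJ)/def2-SVP puts this step's electronic barrier too high: on the same geometries ωB97M-V/def2-TZVP gives 33.6 kcal/mol.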